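In `O=[C:8]1[CH:9]=[C:6](C(F)(F)F)[C@@H:3]1c1cccnc1>>O=[C:8]=[CH:9]/[C:6](C(F)(F)F)=[CH:3]/c1cccnc1`, a trifluoromethyl group sits on C6 and a pyridine ring on C3, attached through the ring carbon beta to its nitrogen, and these two substituted carbons are directly bonded to each other. The step drawn here, read from left to right, is an electrocyclic ring opening of a cyclobutenone to a vinylketene. The reactant, `O=[C:8]1[CH:9]=[C:6](C(F)(F)F)[C@@H:3]1c1cccnc1`, has a four-membered carbocycle made up of C8, C9, C6 and C3. C8 is the carbonyl carbon of the ring, and the ring's carbon-carbon double bond joins C9 to C6. C3 is the one saturated ring atom: it bears a hydrogen beside the pyridine ring, is a stereocentre as drawn, and is bonded to the carbonyl carbon C8. The product, `O=[C:8]=[CH:9]/[C:6](=[CH:3]/c1cccnc1)C(F)(F)F`, is an isomer of the reactant in which the same four carbons form an open chain. One bond breaks, C8-C3, and the ring is gone with it; no new bond joins two atoms that were unbonded in the reactant. C8-C9 rises to a double bond, which makes C8 the central carbon of a cumulated unit, doubly bonded to both oxygen and C9. C9-C6 drops to a single bond. C6-C3 rises to a double bond, and C3 is a stereocentre no longer. Across this new double bond, the product is drawn with the pyridine ring trans to C9 and cis to the trifluoromethyl group. In this class one molecule becomes another; both reaction energies are taken between the reactant and the product, each at its lowest located minimum, the reactant side's energy being taken off the product side's; energies, geometries and harmonic frequencies alike come from B3LYP-D3(BJ)/def2-SVP, gas phase; free energies are for ideal gases at 298.15 K, each species at 1 atm. A correction of -0.4 kcal/mol leads from this step's reaction energy of -7.2 kcal/mol in electronic energy to -7.6 kcal/mol in free energy. Taking every class together, over 14,077 computed steps in which one molecule becomes another, none larger than 26 non-hydrogen atoms, the middle one of the corrections is 0.0 kcal/mol; four in five stay between -1.7 kcal/mol and +2.8 kcal/mol; without a class to go by, the estimate is the electronic reaction energy itself, give or take 2.8 kcal/mol. The 919 steps counted for this class have their median correction at -1.8 kcal/mol, and four in five of the corrections lie between -2.7 kcal/mol and -0.9 kcal/mol; this step lies over that range. The reaction energy in free energy of a further step of this class is estimated by its electronic reaction energy less 1.8 kcal/mol, the margin being 0.9 kcal/mol (how far that range reaches from its median); a margin here is on the correction alone, not on the reaction energy's own accuracy. Worked on this step, the rule by the count of molecules keeps -7.2 kcal/mol; computed: -7.6 kcal/mol; 0.4 kcal/mol apart, inside the count's margin of 2.8 kcal/mol. The class's rule, worked likewise: -7.2 kcal/mol less 1.8 kcal/mol gives -9.0 kcal/mol, 1.4 kcal/mol from the computed -7.6 kcal/mol, outside the class's margin of 0.9 kcal/mol; on this step the rule by the count of molecules is the closer of the two.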